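Two molecules, and I read the drawing before anything else. Here is the step: `[N-:1]=[N+:7]=[O:2].C[C:3](C1OCCO1)=[CH2:9]>>C[C@@:3]1(C2OCCO2)[O:2][N:7]=[N:1][CH2:9]1`. The three-atom molecule is `[N-:1]=[N+:7]=[O:2]`. It is a chain: N1, then N7, then O2. N1 carries the formal negative charge. N7 carries the formal positive charge. O2 carries no formal charge. Each end of the chain is bonded to N7 alone. The alkene is `[CH2:9]=[C:3](C)C1OCCO1`. Its two carbons are C3 and C9. C9 is the methylene end and bears only hydrogens. C3 bears two groups. One is a methyl group. The other is a dioxolane ring, joined to C3 through the carbon between the ring's two oxygens. So all the substitution sits on C3.

Now the right-hand side of the drawing. O2 ends up on C3. N1 ends up on C9. I trace the new ring: C3, O2, N7, N1, C9, and back to C3. That is a ring of five atoms. Two bonds form: O2-C3 and N1-C9. C3-C9 drops to a single bond. O2-N7 drops to a single bond. That is what I can take from the drawing, and I commit to it.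

The step drawn here, read from left to right, is a 1,3-dipolar cycloaddition of nitrous oxide to an alkene.

Now I fix my terms for energies and bonds. Here the level is B3LYP-D3(BJ)/def2-SVP in the gas phase, energies are told in electronic energy and a barrier is measured from the complex of the two partners, save where something else is named. Bond orders are Wiberg bond orders in the IAO basis and charges are IAO charges.

I keep two pairs in view: O2 with C3, and N1 with C9. In the calculation, the point at 23% of the stretch of the path in which the bonds change has an electronic energy at B3LYP-D3(BJ)/def2-SVP in the gas phase of 23.0 kcal/mol above the complex of the two partners, with 2.30 Å for O2-C3 (bond order 0.13), 2.22 Å for N1-C9 (0.20).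

Where does the transition state lie? The transition state lies at 44% of the stretch of the path in which the bonds change. How far have the two forming bonds come there? At the transition state the two forming bonds stand, on average, at 39% of their change in bond order; under 40% counts as early and over 60% as late, so it is early; the per cent of the stretch measures something else, the place on the way. I note one thing about the whole path. The path has a single stage.

How high is the barrier? The climb comes out as a barrier of 27.1 kcal/mol at B3LYP-D3(BJ)/def2-SVP in the gas phase, in electronic energy, above the complex of the two partners. Beside it stands a barrier of 31.4 kcal/mol at ωB97M-V/def2-TZVP//B3LYP-D3(BJ)/def2-SVP in the gas phase, in electronic energy, above the complex of the two partners.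

Past the transition state I look again at O2-C3 and N1-C9. The point at 74% of the stretch of the path in which the bonds change has an electronic energy at B3LYP-D3(BJ)/def2-SVP in the gas phase of 15.6 kcal/mol above the complex of the two partners, with 1.85 Å for O2-C3 (bond order 0.61), 1.66 Å for N1-C9 (0.84). From the point at 74% of that stretch the energy has 21.0 kcal/mol yet to fall to the minimum at the product end of the path. The step has a reaction energy of -5.4 kcal/mol at B3LYP-D3(BJ)/def2-SVP in the gas phase, in electronic energy, between the minima at the two ends of the path.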